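Question: for the addition of `N#C[C:4]#[C:2]C#N` to `[CH2:3]=[CH:6][C:9](=[CH2:8])C(C)(C)C`, say which bonds change and state what is meant by the barrier of this step.

Two bonds have to be made, and they are C3-C4 and C8-C2. C3 and C8 are the two methylene ends of the four-carbon chain C3, C6, C9, C8 in `CC(C)(C)[C:9]([CH:6]=[CH2:3])=[CH2:8]`, where C9 carries the tert-butyl group. C4 and C2 are the two carbons of the central triple bond in `N#C[C:4]#[C:2]C#N`, and each of them carries a cyano group. No bond is cut outright. In the drawn structures C3-C6 drops to a single bond, and C9-C8 drops to a single bond as well. Between them, C6-C9 rises to a double bond. The bond C4-C2 is drawn triple in the reactant and double in the product. At the transition state the reacting atoms form a ring of six atoms. The product `CC(C)(C)[C:9]1=[CH:6][CH2:3][C:4](C#N)=[C:2](C#N)[CH2:8]1` is a carbocycle of six members with two double bonds, the tert-butyl group still on C9 and the cyano groups on the neighbouring carbons C4 and C2.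

How high is the saddle point, and how does the number depend on the way in which it is quoted? A convention comes before any energy: barriers are counted from the separated molecules; unless something else is named they are given in electronic energy, in the gas phase, at ωB97M-V/def2-TZVP//B3LYP-D3(BJ)/def2-SVP. Under that convention the calculation finds a barrier of 11.7 kcal/mol in electronic energy above the separated molecules at ωB97M-V/def2-TZVP//B3LYP-D3(BJ)/def2-SVP in the gas phase.

What do the other levels give for the same geometries? Set side by side, with the saddle point and the minima on both sides kept as optimised at B3LYP-D3(BJ)/def2-SVP, the barrier in electronic energy above the separated molecules in the gas phase comes to 6.3 kcal/mol at B3LYP-D3(BJ)/def2-SVP, 8.0 kcal/mol at B3LYP-D3(BJ)/def2-TZVP, 11.5 kcal/mol at M06-2X/def2-TZVP, 10.6 kcal/mol at ωB97X-D/def2-SVP and 11.7 kcal/mol at ωB97M-V/def2-TZVP.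

Each of these values can also be stated as a shift against the level of the geometry. With the functional kept, in electronic energy in the gas phase, the change from B3LYP-D3(BJ)/def2-SVP to B3LYP-D3(BJ)/def2-TZVP//B3LYP-D3(BJ)/def2-SVP raises the barrier, counted from the separated molecules, by 1.7 kcal/mol. For the next functional, in electronic energy in the gas phase, the change from B3LYP-D3(BJ)/def2-SVP to M06-2X/def2-TZVP//B3LYP-D3(BJ)/def2-SVP raises the barrier, counted from the separated molecules, by 5.2 kcal/mol. With the basis set of the geometry kept, in electronic energy in the gas phase, the change from B3LYP-D3(BJ)/def2-SVP to ωB97X-D/def2-SVP//B3LYP-D3(BJ)/def2-SVP raises the barrier, counted from the separated molecules, by 4.3 kcal/mol.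

What does a surrounding medium do to the same saddle point? For the first of the two continuum models, going from the gas phase to a conductor-like polarizable continuum model of toluene at B3LYP-D3(BJ)/def2-SVP, in electronic energy, lowers the barrier, counted from the separated molecules, by 1.5 kcal/mol. For the second model, going from the gas phase to a conductor-like polarizable continuum model of acetonitrile at B3LYP-D3(BJ)/def2-SVP, in electronic energy, lowers the barrier, counted from the separated molecules, by 2.8 kcal/mol.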